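`Cc1ccc(/[CH:9]=[CH:8]/[CH2:7][O:3][CH:4]=[CH2:5])cc1`

The ring where the bonds change has six atoms: C9, C8, C7, O3, C4, C5, read around in that order, and at the saddle point it is a boat. The reactant is `C=COC/C=C/c1ccc(C)cc1`, with labels `Cc1ccc(/[CH:9]=[CH:8]/[CH2:7][O:3][CH:4]=[CH2:5])cc1`. It is an ether, with O3 linking two carbon chains. On one side sits C4, which carries one hydrogen and is double-bonded to C5, a bare methylene end. On the other side sits C7, a methylene carbon joined to C8, and C8 is double-bonded to C9, drawn trans. C9 is the one atom of the six with a carbon group on it: a benzene ring, with a methyl group para to the point of attachment. C8 and C9 carry one hydrogen each. Nothing else hangs on the six atoms.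

Now the reaction, all in the same step. C5-C9 forms and O3-C7 breaks. C4-O3 rises to a double bond, and C7-C8 rises to a double bond. C5-C4 drops to a single bond, and C8-C9 drops to a single bond. On one line: `Cc1ccc(/[CH:9]=[CH:8]/[CH2:7][O:3][CH:4]=[CH2:5])cc1>>Cc1ccc([C@@H:9]([CH2:5][CH:4]=[O:3])[CH:8]=[CH2:7])cc1`.

The product is `C=C[C@H](CC=O)c1ccc(C)cc1`, with labels `Cc1ccc([C@@H:9]([CH2:5][CH:4]=[O:3])[CH:8]=[CH2:7])cc1`. It is an aldehyde: O3 is now the carbonyl oxygen on C4, and C4 keeps its hydrogen. C5 is a methylene carbon between C4 and C9. C8 and C7 make up a terminal vinyl group, with C7 as its methylene end. C9 is now a saturated carbon with four different groups on it: its hydrogen, the benzene ring, the vinyl group through C8, and the aldehyde arm through C5. It is drawn as a stereocentre with one configuration. The benzene ring stays on C9, and its methyl group stays para.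

A card of this reaction's class is counted over 54 reactions that we have computed ourselves, each with a path that joins its two ends; each is, as drawn, a Claisen-type [3,3]-sigmatropic rearrangement of an allyl vinyl or allyl aryl ether, sulfide or amine; all of them are computed here along the path that passes through a boat-shaped saddle point, start from a 6-substituted allyl vinyl ether, and vary in the (E) group on the end carbon of the allyl part. At ωB97M-V/def2-TZVP//B3LYP-D3(BJ)/def2-SVP in the gas phase, all energies are electronic; a barrier counts from the minimum at the reactant end of the path. From 35.6 kcal/mol to 38.0 kcal/mol run the middle eight tenths of the card's barriers; the median of all is 37.1 kcal/mol. How far such an estimate carries, the members show: left out in turn and given the median of the others, they are missed by 0.7 kcal/mol on the mean; for 93% of them the estimate lies within two kcal/mol. Left out in its turn, this reaction is given 37.1 kcal/mol. Computed for this reaction itself, the barrier is 36.8 kcal/mol. Among the card's barriers this one lies inside the span that holds eight of ten. At 0.3 kcal/mol too high, the estimate's miss is smaller than the card's mean error of 0.7 kcal/mol. At the saddle point, for C5-C9 eight of ten of the card's reactions have 2.40 Å to 2.48 Å, the card estimates 2.45 Å, and the calculation gives 2.48 Å; for O3-C7 eight of ten of the card's reactions have 1.98 Å to 2.08 Å, the card estimates 2.03 Å, and the calculation gives 2.07 Å. The saddle point is central, judged by how far the bond changes have come.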